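`COC[C:8](=[O:1])/[CH:6]=[CH:7]\[O:9][C:5](C)=O>>COC/[C:8]([O:1][C:5](C)=O)=[CH:6]/[CH:7]=[O:9]`

`C[C:5](=O)[O:9]/[CH:7]=[CH:6]\[C:8](c1ccccn1)=[O:1]>>C[C:5](=O)[O:1]/[C:8](c1ccccn1)=[CH:6]\[CH:7]=[O:9]`

One class holds both reactions shown: taken from left to right as drawn, either one is a 1,5-shift of an acyl group between the two oxygens of an enol ester of a 1,3-dicarbonyl compound.

The methoxymethyl member and the 2-pyridyl member share one chain of five atoms, O1, C8, C6, C7 and O9, and one acetyl group, whose carbonyl carbon is C5. On the left-hand side of each reaction stands a ketone at C8, with O1 as its carbonyl oxygen, and C7 is the alkene carbon that carries the acetate through O9. On the right-hand side stands an aldehyde, with C7 as its carbonyl carbon and O9 as its oxygen, and C8 is the alkene carbon that carries the acetate through O1. In both reactions O1-C5 forms and O9-C5 breaks. C8-C6 rises to a double bond and C7-O9 rises to a double bond. O1-C8 drops to a single bond and C6-C7 drops to a single bond. The one group that differs is the group on C8: a methoxymethyl group in the methoxymethyl member, bonded through its methylene carbon, and a 2-pyridyl group in the 2-pyridyl member, bonded through the ring carbon next to the ring nitrogen. On each side that group sits directly on C8, an atom whose bonds change, and next to O1 and C6.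

Lower means more negative or less positive, and a lower member is named only where the two differ by more than 1.0 kcal/mol; both reaction energies are defined alike: the difference between the reactant and the product, each at its lowest located minimum, with the left-hand side subtracted; structures are not part of the comparison: reactants and products are those optimised at B3LYP-D3(BJ)/def2-SVP for both levels; only the level changes; the reaction energies stay electronic and in the gas phase. For the reaction energy at B3LYP/def2-SVP the calculation returns 1.2 kcal/mol for the methoxymethyl member and 4.2 kcal/mol for the 2-pyridyl member, so that the methoxymethyl member lies 3.0 kcal/mol lower. At B3LYP-D3(BJ)/def2-SVP the reaction energy of the methoxymethyl member is 1.9 kcal/mol and that of the 2-pyridyl member 2.0 kcal/mol: a difference of 0.1 kcal/mol, too close to call. Run the 2-pyridyl member's reaction forwards and the methoxymethyl member's backwards, on paper: the energy of that exchange is the 2-pyridyl member's reaction energy less the methoxymethyl member's. On going from B3LYP/def2-SVP to B3LYP-D3(BJ)/def2-SVP the reaction energy of the methoxymethyl member shifts by +0.7 kcal/mol, the one of the 2-pyridyl member by -2.2 kcal/mol; the difference between the two changes by 2.9 kcal/mol, from +3.0 kcal/mol to +0.1 kcal/mol. The count for this class covers 311 pairs built from 235 reactions: a pair's difference changes by a median of 0.3 kcal/mol, against 0.6 kcal/mol for a reaction energy alone, both as sizes; in eight pairs out of ten the change is 1.0 kcal/mol or less; a lower member is named at B3LYP/def2-SVP in 104 pairs; at B3LYP-D3(BJ)/def2-SVP that member stays lower in 61, gives way in 2, and the call is too close in 41; this pair is part of that count. If the pair is a new one of this class, the difference at B3LYP/def2-SVP serves as the estimate at B3LYP-D3(BJ)/def2-SVP, to within 1.0 kcal/mol eight times out of ten; of the 104 ranked pairs the ranking survives in 61; for a single reaction energy the median shift is 0.6 kcal/mol, two times the difference's 0.3 kcal/mol or more; the accuracy of either level is not what these counts test. This pair's own difference changes by 2.9 kcal/mol between the two settings, outside the rule's 1.0 kcal/mol; and a ranking is possible at B3LYP/def2-SVP (the methoxymethyl member lower) but not at B3LYP-D3(BJ)/def2-SVP.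

How often such an estimate holds was counted on some computed cases of the class; for further cases it may hold less often.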